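In `C[S@@:2](=[O:1])[C@:3](C)(c1ccccc1)[CH3:7]>>C[S:2][OH:1].C[C:3](c1ccccc1)=[CH2:7]` three bonds have to be made or broken: H7-O1 forms, while H7-C7 and C3-S2 break.

The step drawn here, read from left to right, is a sulfoxide syn elimination.

What stands on the left? The one molecule is `C[S@@](=O)C(C)(C)c1ccccc1`, a sulfoxide. Its sulfur S2 is drawn with a defined configuration and bears a methyl group, the oxygen O1 and the carbon C3. C3 is a quaternary carbon with a phenyl ring and two methyl groups. The notation names one of these methyl carbons C7, and H7 is one of its hydrogens.

What stands on the right? There are two molecules: `CSO`, methanesulfenic acid, and `C=C(C)c1ccccc1`, alpha-methylstyrene.

What becomes of the sulfur end? S2 stays joined to O1 and to its methyl group, and on the right it is drawn as a plain sulfur with two single bonds and no defined configuration. The sulfur-oxygen bond is drawn double on the left and single on the right. O1 carries no hydrogen on the left and ends as a hydroxyl oxygen holding the former H7.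

What becomes of the carbon end? C7-C3 rises to a double bond. C7 is now the methylene end of the alkene, and C3 is its other carbon, with the phenyl ring on it.

The level is B3LYP-D3(BJ)/def2-SVP in the gas phase, for geometries and harmonic frequencies too; each reaction energy is the difference between the separate, relaxed molecules of the two sides: what the product side has, less what the reactant side has; the class is one in which one molecule becomes two. This step's reaction energy is 12.8 kcal/mol in electronic energy and 10.4 kcal/mol with zero-point energy: a correction of -2.4 kcal/mol. Zero-point energy is what vibrations hold even at absolute zero; two molecules made from one have fewer vibrations together than the one had. Over all 8,144 computed steps in which one molecule becomes two, whatever their class, none larger than 24 non-hydrogen atoms, the corrections centre on a median of -3.8 kcal/mol, with four in five between -5.0 kcal/mol and -2.4 kcal/mol; where no class is known, take 3.8 kcal/mol off the electronic reaction energy and keep a margin of 1.4 kcal/mol. For the 93 steps counted in this class alone the correction has a median of -2.9 kcal/mol and spans -3.2 kcal/mol to -2.5 kcal/mol in four cases of five; this step's own correction lies over that range. The reaction energy with zero-point energy of a further step of this class is estimated by its electronic reaction energy less 2.9 kcal/mol, the margin being 0.4 kcal/mol, as far as that range reaches from the median; the two margins come from how far the corrections scatter; the error of the level itself is in neither. For this step the count of molecules alone leads to 9.0 kcal/mol, the calculation to 10.4 kcal/mol: a gap of 1.4 kcal/mol, inside the count's margin of 1.4 kcal/mol. By the class's rule the estimate is 12.8 kcal/mol less 2.9 kcal/mol, or 9.9 kcal/mol: a gap of 0.5 kcal/mol to the computed 10.4 kcal/mol, outside that rule's margin of 0.4 kcal/mol; on this step the class's rule is the closer of the two.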